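I begin with the ring of atoms in which the bonds change, and for that I need the reaction as drawn: `O=C[C:4]([CH:7]=[CH2:6])=[CH2:8].C[C:1](c1ccco1)=[S:5]>>C[C@:1]1(c2ccco2)[CH2:8][C:4](C=O)=[CH:7][CH2:6][S:5]1`. At the saddle point the reacting atoms form a ring of six atoms, and the shape is endo. I walk round it: C8, C4, C7, C6, S5, C1. C1 carries the methyl group and the furan ring. C4 carries the aldehyde group.

Now the bonds. C8-C1 forms. C6-S5 forms. C1-S5 drops to a single bond. C8-C4 drops to a single bond. C7-C6 drops to a single bond. C4-C7 rises to a double bond. I can name the step now.

As drawn, from left to right, this step is a hetero-Diels-Alder reaction of a diene with a thiocarbonyl compound.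

The saddle point and the minima on both sides were optimised at B3LYP-D3(BJ)/def2-SVP. Every other level here is a single point on those structures. Three questions stay open. How high is the barrier? What is the reaction energy? How far do these numbers differ from level to level?

The level is B3LYP-D3(BJ)/def2-SVP in the gas phase, the energies are given in electronic energy and a barrier is counted from the separated molecules, unless something else is named. The calculation gives a barrier that comes to 4.9 kcal/mol above the separated molecules, in electronic energy at B3LYP-D3(BJ)/def2-SVP in the gas phase. Beside it stands a reaction energy that comes to -36.3 kcal/mol between the separate, relaxed molecules of the two sides, in electronic energy at B3LYP-D3(BJ)/def2-SVP in the gas phase. That is my starting point.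

I take the basis set next and move to B3LYP-D3(BJ)/def2-TZVP. This single point yields a barrier that comes to 8.4 kcal/mol above the separated molecules, in electronic energy at B3LYP-D3(BJ)/def2-TZVP//B3LYP-D3(BJ)/def2-SVP in the gas phase. For the two sides I note a reaction energy that comes to -31.2 kcal/mol between the separate, relaxed molecules of the two sides, in electronic energy at B3LYP-D3(BJ)/def2-TZVP//B3LYP-D3(BJ)/def2-SVP in the gas phase. In electronic energy in the gas phase, the change from B3LYP-D3(BJ)/def2-SVP to B3LYP-D3(BJ)/def2-TZVP//B3LYP-D3(BJ)/def2-SVP raises the barrier, counted from the separated molecules, by 3.5 kcal/mol.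

Now I go to B3LYP/def2-SVP. Here the computed result is a barrier that comes to 18.3 kcal/mol above the separated molecules, in electronic energy at B3LYP/def2-SVP//B3LYP-D3(BJ)/def2-SVP in the gas phase. With it comes a reaction energy that comes to -25.8 kcal/mol between the separate, relaxed molecules of the two sides, in electronic energy at B3LYP/def2-SVP//B3LYP-D3(BJ)/def2-SVP in the gas phase. In electronic energy in the gas phase, the change from B3LYP-D3(BJ)/def2-SVP to B3LYP/def2-SVP//B3LYP-D3(BJ)/def2-SVP raises the barrier, counted from the separated molecules, by 13.4 kcal/mol.

Another name on my list is PBE0-D3(BJ)/def2-SVP. I write down a barrier that comes to 3.2 kcal/mol above the separated molecules, in electronic energy at PBE0-D3(BJ)/def2-SVP//B3LYP-D3(BJ)/def2-SVP in the gas phase. Its partner is a reaction energy that comes to -46.2 kcal/mol between the separate, relaxed molecules of the two sides, in electronic energy at PBE0-D3(BJ)/def2-SVP//B3LYP-D3(BJ)/def2-SVP in the gas phase. In electronic energy in the gas phase, the change from B3LYP-D3(BJ)/def2-SVP to PBE0-D3(BJ)/def2-SVP//B3LYP-D3(BJ)/def2-SVP lowers the barrier, counted from the separated molecules, by 1.7 kcal/mol.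

Two levels remain, one basis set after the other. I start with M06-2X/6-31G(d). This single point yields a barrier that comes to 7.8 kcal/mol above the separated molecules, in electronic energy at M06-2X/6-31G(d)//B3LYP-D3(BJ)/def2-SVP in the gas phase. For the two sides I note a reaction energy that comes to -41.6 kcal/mol between the separate, relaxed molecules of the two sides, in electronic energy at M06-2X/6-31G(d)//B3LYP-D3(BJ)/def2-SVP in the gas phase. In electronic energy in the gas phase, the change from B3LYP-D3(BJ)/def2-SVP to M06-2X/6-31G(d)//B3LYP-D3(BJ)/def2-SVP raises the barrier, counted from the separated molecules, by 2.9 kcal/mol.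

The last one comes now. On those structures I get a barrier that comes to 7.9 kcal/mol above the separated molecules, in electronic energy at M06-2X/6-311+G(d,p)//B3LYP-D3(BJ)/def2-SVP in the gas phase. Beside it stands a reaction energy that comes to -40.0 kcal/mol between the separate, relaxed molecules of the two sides, in electronic energy at M06-2X/6-311+G(d,p)//B3LYP-D3(BJ)/def2-SVP in the gas phase. In electronic energy in the gas phase, the change from B3LYP-D3(BJ)/def2-SVP to M06-2X/6-311+G(d,p)//B3LYP-D3(BJ)/def2-SVP raises the barrier, counted from the separated molecules, by 3.0 kcal/mol.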